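Begin with the reacting atoms and with what each one carries in the reaction as drawn: `c1cc([C:1]([CH:2]=[C:7]=[O:4])=[O:9])co1.[CH:5]#[CH:10]>>c1cc(-[c:1]2[cH:2][c:7](=[O:4])[cH:10][cH:5][o:9]2)co1`. Start at C1: what does it carry? It is a carbonyl carbon, with O9 double-bonded to it, C2 as one neighbour and a furan ring as the other. That ring is attached through a carbon that has no bond to the ring oxygen. C2 carries one hydrogen and sits between C1 and C7. C7 is the central carbon of the ketene unit, double-bonded to C2 on one side and to O4 on the other, and it carries no hydrogen. So the chain O9, C1, C2, C7 runs through four atoms, with O4 at its end. None of the atoms of the furan ring carries a label.

Now the partner, `[CH:5]#[CH:10]`: what sits on C5 and C10? One hydrogen on each, and nothing else. This is acetylene, with a triple bond between its two carbons. The product, `O=c1ccoc(-c2ccoc2)c1`, holds a six-membered ring with one oxygen in it, and the furan ring stands on that ring as a substituent.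

The step drawn here, read from left to right, is a [4+2] cycloaddition of an alpha-oxoketene with an alkyne to a 4H-pyran-4-one.

What must change to get from left to right? Two bonds form. O9-C5 is a new bond, joining the carbonyl oxygen to one alkyne carbon. C7-C10 is a new bond, joining the central ketene carbon to the other alkyne carbon. No bond breaks as drawn; the others change their order. O9-C1 drops to a single bond. C2-C7 drops to a single bond. C1-C2 rises to a double bond. C5-C10 is triple on the left of the arrow and double on the right. O4 stands on C7 by a double bond on both sides of the arrow.

Walk round the new ring: O9, C1, C2, C7, C10, C5, and back to O9. In the product C1 carries the furan ring, C7 carries O4 as the carbonyl group of the ring, and C2, C10 and C5 carry one hydrogen each.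

What does the path from the complex to this ring cost, and how far have the two new bonds come at its saddle point?

Counted from the complex of the two partners, the energies are electronic, at B3LYP-D3(BJ)/def2-SVP in the gas phase; how far a bond has come is measured by the share made of its change in Wiberg bond order from end to end of the path. 20.0 kcal/mol is the barrier, -59.3 kcal/mol the reaction energy. The saddle point has O9-C5 at 2.18 Å (bond order 0.20) and C7-C10 at 2.10 Å (bond order 0.32). The 102 steps of its class, computed alike, have a median of 24% for how far the two forming bonds have come at the saddle point, and eight of ten lie between 15% and 27%; here it is 23% on the mean: this step lies inside that span. Halved at the median of their reaction energies, -58.8 kcal/mol, these steps show a median of 21% at the saddle points of the more downhill half and of 26% in the other half: in this class the bonds have come less far at the saddle points of the more downhill steps; this step is of the more downhill half. From class to class: of the 116 classes computed alike, the third whose median reaction energies are the most downhill (-107.7 kcal/mol to -31.9 kcal/mol) has its classes' saddle points at a median of 27%, the middle third 40%, the third at the uphill end (-6.0 kcal/mol to +37.8 kcal/mol) 51%; this step's class, at -58.8 kcal/mol, is of the first third; for related steps textbooks know this direction, the more downhill the earlier the saddle point, as the Hammond postulate. Of every 100 steps of this step's class 0 have the bond in O9-C5's place further along at the saddle point, 81 the one in C7-C10's place, and in 19 the two are level or no call can be made; for this step no call can be made. On a next step of this step's class allow for 9 points to either side of the class's median: eight of ten or more of its steps lie within that; less far the more downhill that next step is.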